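`[CH2:1]=[NH+:7][CH2-:6].C[C:8](C)=[CH:3]C1OCCO1`

Two bonds have to be made here, C1-C8 and C6-C3. Nothing gets cut outright as drawn: C1-N7 drops to a single bond, and C8-C3 drops to a single bond. Here is the reaction as drawn: `[CH2:1]=[NH+:7][CH2-:6].C[C:8](C)=[CH:3]C1OCCO1>>C[C:8]1(C)[CH2:1][NH:7][CH2:6][C@@H:3]1C1OCCO1`. As drawn, from left to right, this step is a 1,3-dipolar cycloaddition of an azomethine ylide to an alkene.

Read the left side the way you read any starting material. In the first partner, `[CH2:1]=[NH+:7][CH2-:6]`, C1 is a methylene end doubly bonded to N7. N7 carries one hydrogen and the positive charge, and C6 is a second methylene end with the negative charge. The second partner, `C[C:8](C)=[CH:3]C1OCCO1`, is an alkene with its double bond between C8 and C3. C8 carries two methyl groups and no hydrogen. C3 carries one hydrogen and a ring made of two oxygens and three carbons, attached through the carbon that sits between the two oxygens.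

On the right, `C[C:8]1(C)[CH2:1][NH:7][CH2:6][C@@H:3]1C1OCCO1` has a new five-membered ring holding one nitrogen and four carbons. The two methyl groups stay on C8, and C3 keeps its ring with the two oxygens. N7 and C6 carry no formal charge there.

Two things are open for me: where the top of the climb lies, and whether the two new bonds appear in the same movement. A note on the numbers: energies are given in electronic energy at B3LYP-D3(BJ)/def2-SVP in the gas phase and a barrier is counted from the complex of the two partners, unless something else is named. Bond orders are Wiberg bond orders in the IAO basis and charges are IAO charges.

Keep an eye on C1-C8 and C6-C3 along the computed path: once 25% of the stretch of the path in which the bonds change lies behind, the electronic energy at B3LYP-D3(BJ)/def2-SVP in the gas phase has come to 8.9 kcal/mol above the complex of the two partners; C1-C8 measures 2.66 Å (bond order 0.14), C6-C3 measures 2.61 Å (0.14).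

Where does the transition state lie? The transition state is reached at 36% of the stretch of the path in which the bonds change.

How far apart are C1 and C8, and C6 and C3, at the transition state? Once 36% of the stretch of the path in which the bonds change lies behind, the electronic energy at B3LYP-D3(BJ)/def2-SVP in the gas phase has come to 9.5 kcal/mol above the complex of the two partners; C1-C8 measures 2.53 Å (bond order 0.22), C6-C3 measures 2.48 Å (0.22). In the calculation, this saddle point carries a 9.5 kcal/mol barrier above the complex of the two partners, in electronic energy at B3LYP-D3(BJ)/def2-SVP in the gas phase. Beside it stands a 10.0 kcal/mol barrier above the complex of the two partners, in electronic energy at ωB97M-V/def2-TZVP//B3LYP-D3(BJ)/def2-SVP in the gas phase.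

Do C1-C8 and C6-C3 change together or one after the other? Along the path C6-C3 and C1-C8 change together.

Look again at C1-C8 and C6-C3: once 98% of the stretch of the path in which the bonds change lies behind, the electronic energy at B3LYP-D3(BJ)/def2-SVP in the gas phase has come to 42.5 kcal/mol below the complex of the two partners; C1-C8 measures 1.76 Å (bond order 0.89), C6-C3 measures 1.69 Å (0.92).

The path goes on beyond the point at 98% of that stretch: the energy there is still 11.3 kcal/mol above the minimum at the product end of the path. The calculation gives a reaction energy of -53.8 kcal/mol between the minima at the two ends of the path, in electronic energy at B3LYP-D3(BJ)/def2-SVP in the gas phase. B3LYP-D3(BJ)/def2-SVP puts this step's reaction energy too high: on the same geometries ωB97M-V/def2-TZVP gives -63.6 kcal/mol.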